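What can be read off `[CH3:9][OH:4].C/[N:2]=[CH:8]/c1ccncc1>>[CH2:9]=[O:4].C[NH:2][CH2:8]c1ccncc1` before any number is trusted? In `C/[N:2]=[CH:8]/c1ccncc1`, C8 bears a pyridine ring and one hydrogen, and N2 bears a methyl group. In `[CH3:9][OH:4]`, C9 carries H9 and two further hydrogens, and O4 carries H4. The bonds H9-C9 and O4-H4 break, and the bonds H9-C8 and H4-N2 form. C8-N2 drops to a single bond, and C9-O4 rises to a double bond. As drawn, from left to right, this step is an uncatalysed transfer of two hydrogens from an alcohol to an imine.

What would the structures alone lead one to expect? The forecaster pictured one motion across a cyclic transition state. The forecaster reasoned that both hydrogens would be partly detached at once. The forecaster argued that a hydride-like departure from C9 would be costly, mistaking it for an unactivated carbon although the attached oxygen assists hydride loss. It expected the pyridine ring to lower the barrier somewhat by drawing electron density from C8. It expected these costs to outweigh that help. For the balance of the two sides, the forecaster reasoned that taking two hydrogens from the alcohol would cost energy. The forecaster reasoned that adding them across the imine would return a smaller amount, since the conjugated imine should be stabilised. The forecaster concluded that the step would end uphill.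

What must be fixed before a number means anything? Energies are given in electronic energy at ωB97M-V/def2-TZVP//B3LYP-D3(BJ)/def2-SVP in the gas phase, unless something else is named, and a barrier is counted from the separated molecules. How high is the saddle point on that scale? The calculation finds a barrier of 31.5 kcal/mol in electronic energy above the separated molecules at ωB97M-V/def2-TZVP//B3LYP-D3(BJ)/def2-SVP in the gas phase. Concerning the height, the blind forecast of 38.0 kcal/mol for the barrier in electronic energy above the separated molecules at ωB97M-V/def2-TZVP//B3LYP-D3(BJ)/def2-SVP in the gas phase lies 6.5 kcal/mol over the calculated value.

Is that the barrier, or one barrier among several? Zero-point energy brings a barrier of 30.1 kcal/mol in electronic energy with zero-point energy above the separated molecules at ωB97M-V/def2-TZVP//B3LYP-D3(BJ)/def2-SVP in the gas phase. Enthalpy comes next, with a barrier of 29.1 kcal/mol in enthalpy above the separated molecules at ωB97M-V/def2-TZVP//B3LYP-D3(BJ)/def2-SVP in the gas phase. And free energy? The harmonic treatment brings a barrier of 41.5 kcal/mol in free energy (harmonic, 1 atm) above the separated molecules at ωB97M-V/def2-TZVP//B3LYP-D3(BJ)/def2-SVP in the gas phase. Does the handling of the low modes matter? The saddle point then stands at a barrier of 42.1 kcal/mol in free energy (low modes after Grimme, 1 atm) above the separated molecules at ωB97M-V/def2-TZVP//B3LYP-D3(BJ)/def2-SVP in the gas phase.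

One choice remains open. A standard state names the reference to which a free energy refers: a gas is referred to a fixed pressure, a dissolved species to a fixed molar concentration. The change of reference brings a barrier of 39.6 kcal/mol in free energy (harmonic, 1 M) above the separated molecules at ωB97M-V/def2-TZVP//B3LYP-D3(BJ)/def2-SVP in the gas phase. With the low modes handled as before, it brings a barrier of 40.3 kcal/mol in free energy (low modes after Grimme, 1 M) above the separated molecules at ωB97M-V/def2-TZVP//B3LYP-D3(BJ)/def2-SVP in the gas phase.

Where does the step lead? The path holds a reaction energy of 6.9 kcal/mol in electronic energy between the minima at the two ends of the path at B3LYP-D3(BJ)/def2-SVP in the gas phase. The same path holds a reaction energy of 4.0 kcal/mol in electronic energy between the minima at the two ends of the path at ωB97M-V/def2-TZVP//B3LYP-D3(BJ)/def2-SVP in the gas phase. The two sides stand at a reaction energy of 2.1 kcal/mol in electronic energy between the separate, relaxed molecules of the two sides at ωB97M-V/def2-TZVP//B3LYP-D3(BJ)/def2-SVP in the gas phase. The blind forecast of 4.0 kcal/mol for the reaction energy in electronic energy between the separate, relaxed molecules of the two sides at ωB97M-V/def2-TZVP//B3LYP-D3(BJ)/def2-SVP in the gas phase lies 1.9 kcal/mol over the calculated value and counts as a hit.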